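`[CH2:1]=[S+:2][O-:3].C[C:8](C)=[CH:7]C=O`

The question is which bonds change in this step, read from the structures of its two reactants, and what barrier the step has in two kinds of calculation, set beside other steps of its class.

Two methyl groups sit on C8, and a hydrogen and an aldehyde group sit on C7, in the reaction as drawn: `[CH2:1]=[S+:2][O-:3].C[C:8](C)=[CH:7]C=O>>C[C:8]1(C)[O:3][S:2][CH2:1][C@H:7]1C=O`. As drawn, from left to right, this step is a 1,3-dipolar cycloaddition of a sulfine (a thiocarbonyl oxide) to an alkene.

One reactant, `[CH2:1]=[S+:2][O-:3]`, is the sulfine. Its C1 is a methylene end with two hydrogens, doubly bonded to S2. S2 carries the formal positive charge and a single bond to O3, and O3 carries the formal negative charge. The three atoms C1, S2 and O3 form a chain, with C1 and O3 as its ends.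

The other reactant, `C[C:8](C)=[CH:7]C=O`, is an unsaturated aldehyde. C7 and C8 share the alkene double bond. C8 is the end that carries both methyl groups and no hydrogen, and C7 is the end joined to the aldehyde carbon, so the alkene and the carbonyl group are conjugated as drawn.

Two new bonds form: C1-C7, between the methylene end and the carbon bearing the aldehyde group, and O3-C8, between the oxygen and the carbon bearing the methyl groups. C1-S2 drops to a single bond, and C7-C8 drops to a single bond.

What is new in the product, `C[C:8]1(C)[O:3][S:2][CH2:1][C@H:7]1C=O`, is a five-membered ring of C1, S2, O3, C8 and C7, with no formal charge on S2 or O3. C8 now bears O3 beside its two methyl groups, and C7, drawn as a stereocentre, now bears C1 beside its hydrogen and aldehyde group.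

At the saddle point the reacting atoms form a ring of five atoms, and the shape of that transition state is endo, with the aldehyde's carbonyl group s-trans to the reacting C7-C8 double bond.

Gas phase, electronic energies, barriers from the separated molecules; the geometries come from B3LYP-D3(BJ)/def2-SVP. From B3LYP/def2-SVP to B3LYP-D3(BJ)/def2-SVP this step's barrier goes from 16.3 kcal/mol to 7.4 kcal/mol: by -8.9 kcal/mol. Over 423 steps of the class, computed alike, that change has a median of -10.3 kcal/mol; its middle eight tenths run from -12.4 kcal/mol to -8.1 kcal/mol: this step lies inside that span. For a next step of this class computed alike: add the class's median to the barrier at B3LYP/def2-SVP and allow for 2.2 kcal/mol: so near the sum came to the barrier at B3LYP-D3(BJ)/def2-SVP in eight of ten or more of these steps. Held against this step: the sum, 6.0 kcal/mol, lies 1.4 kcal/mol from the barrier at B3LYP-D3(BJ)/def2-SVP, 7.4 kcal/mol: inside the allowance. A basis as small as def2-SVP describes oxidised sulfur poorly. On the same geometries the more reliable ωB97M-V/def2-TZVP gives this step a barrier of 16.4 kcal/mol.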